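`CO/[C:3]([CH:10]=[CH2:2])=[CH:9]/[CH:1]=[CH:11]\[CH3:8]>>CO[C:3](=[CH:10]/[CH3:2])/[CH:9]=[CH:1]\[CH:11]=[CH2:8]`

`CC(C)(C)O/[C:3]([CH:10]=[CH2:2])=[CH:9]/[CH:1]=[CH:11]\[CH3:8]>>CC(C)(C)O[C:3](=[CH:10]/[CH3:2])/[CH:9]=[CH:1]\[CH:11]=[CH2:8]`

As drawn, from left to right, either reaction is a [1,7]-sigmatropic hydrogen shift.

The single change between the two structures is the group on C3: the methoxy member carries a methoxy group there, the tert-butoxy member a tert-butoxy group, each joined through its oxygen. Every other atom in the two drawings is the same. Each reactant is an open chain of seven carbons, running C2, C10, C3, C9, C1, C11, C8, with three double bonds in alternation: C2 and C10 at one end, then C3 and C9, then C1 and C11. C8 ends the chain as a methyl group, and H8 is one of its hydrogens. In both reactions, H8 moves from one end of the chain to the other: H8-C8 breaks and H8-C2 forms. The double bonds shift along the chain. C8-C11, C1-C9 and C3-C10 each rise to a double bond, while C11-C1, C9-C3 and C10-C2 each drop to a single bond. The changed group stands on C3, which is bonded to neither C2 nor C8: C10 lies between C3 and C2, and C9, C1 and C11 lie between C3 and C8. Each product keeps the seven-carbon chain and the group on C3, now with a methyl group at C2 and a methylene end at C8.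

A barrier means, for both members, the height above the reactant at its lowest located minimum; every barrier below is an electronic energy in the gas phase; two barriers that lie 1.0 kcal/mol or less apart count as too close to call; the geometries come from B3LYP-D3(BJ)/def2-SVP for both levels.

At B3LYP/def2-SVP one finds a barrier of 27.8 kcal/mol for the methoxy member and of 25.3 kcal/mol for the tert-butoxy member, a gap of 2.5 kcal/mol with the tert-butoxy member as the lower.

At B3LYP-D3(BJ)/def2-SVP the calculation gives 25.4 kcal/mol for the methoxy member and 22.9 kcal/mol for the tert-butoxy member: the tert-butoxy member has the lower barrier, by 2.5 kcal/mol.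

The barriers move by -2.4 kcal/mol for the methoxy member and by -2.4 kcal/mol for the tert-butoxy member between B3LYP/def2-SVP and B3LYP-D3(BJ)/def2-SVP: taken as the tert-butoxy member's barrier less the methoxy member's, the gap is -2.5 kcal/mol before the change and after, the same to the tenth.

For the 164 pairs counted in this class, which 66 reactions make up, a single barrier moves by a median of 2.3 kcal/mol, the gap of a pair by a median of 0.3 kcal/mol, signs left aside; eight of ten gaps stay within 0.5 kcal/mol; 94 of the pairs have a gap that is called at B3LYP/def2-SVP: at B3LYP-D3(BJ)/def2-SVP the order is kept in 88 of these, turned round in 1 and too close to call in 5; this pair is among those counted.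

With a further pair of the class in view, carry the gap over from B3LYP/def2-SVP to B3LYP-D3(BJ)/def2-SVP unchanged and allow 0.5 kcal/mol, which covers eight cases of ten; the barriers themselves move at least twice as far: 2.3 kcal/mol in the median against 0.3 kcal/mol; what is counted is what the change of level does to a pair's gap, not the error of either level.

With 0.0 kcal/mol, the move of this pair's gap lies within the allowance of 0.5 kcal/mol; the pair's order holds: the tert-butoxy member has the lower barrier at B3LYP/def2-SVP and at B3LYP-D3(BJ)/def2-SVP.

How often such an estimate holds was counted on some computed cases of the class; for further cases it may hold less often.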